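The first thought on seeing these structures is of the change they draw: `Br[c:6]1o[cH:8][cH:9][cH:5]1.FC(F)C[CH:3]=[O:1]>>FC(F)C[C@H:3]1[C@@H:8]2O[C@@:6](Br)([CH:5]=[CH:9]2)[O:1]1`. As drawn, from left to right, this step is a hetero-Diels-Alder reaction of a diene with a heterodienophile. Partner A is `Br[c:6]1[cH:5][cH:9][cH:8]o1`, which bears C5, C6, C8 and C9, and partner B is `[O:1]=[CH:3]CC(F)F`, which bears O1 and C3.

Which bonds have to change? C8 and C6 are the two ring carbons joined to the ring oxygen, and C6 carries the bromine. C3 is the carbonyl carbon, bonded to O1 and to the chain that ends in the difluoromethyl group. Two bonds form, C8-C3 and C6-O1, and the ring oxygen ends up as the one-atom bridge of a bicycle. C9-C5 rises to a double bond. C8-C9 drops to a single bond, C5-C6 drops to a single bond, and C3-O1 drops to a single bond.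

How hard should the step be? The forecaster thought that partner A would be a reluctant diene, because it would have to surrender the stabilization of its ring. It reasoned that partner B would be a poor two-atom partner, because its pi bond would be strong and its carbonyl carbon only mildly electrophilic. The difluoromethyl group on the chain should help only slightly. The forecaster concluded that all this would make for a hard climb.

Where on the path should the transition state sit? The forecaster reasoned that the loss of the ring's stabilization would leave the step close to thermoneutral or uphill. It concluded that this would push the transition state toward the middle of the path.

How should the two forming bonds compare? The forecaster expected them to be quite uneven. It reasoned that C8 would attack the electrophilic carbon C3 first, so that C8-C3 would be the more advanced bond. It reasoned that positive character would build at C6. The forecaster argued that the ring oxygen and the bromine could support that character there. O1 should then close onto C6 behind the other bond, and C6-O1 should be clearly the longer distance at the saddle point.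

How high is the barrier? The search ends at a saddle point with a single imaginary frequency of 465i cm-1. Unless something else is named, barriers are counted from the separated molecules and given in electronic energy, in the gas phase, at ωB97M-V/def2-TZVP//B3LYP-D3(BJ)/def2-SVP. The transition state computed for this step is the endo one; the exo one lies lower in energy. Keeping the structures of the saddle point and of the minima on both sides as B3LYP-D3(BJ)/def2-SVP gave them, the barrier in electronic energy above the separated molecules in the gas phase is 21.4 kcal/mol at B3LYP-D3(BJ)/def2-SVP, 18.2 kcal/mol at PBE0-D3(BJ)/def2-SVP, 21.2 kcal/mol at PBE0-D3(BJ)/def2-TZVP, 23.5 kcal/mol at ωB97X-D/def2-SVP and 24.0 kcal/mol at ωB97M-V/def2-TZVP. The blind forecast of 27.0 kcal/mol for the barrier in electronic energy above the separated molecules at ωB97M-V/def2-TZVP//B3LYP-D3(BJ)/def2-SVP in the gas phase came out 3.0 kcal/mol too high.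

What do the two forming bonds look like at the top? The optimised structure has a C8-C3 distance of 1.82 Å at the transition state. The forecast of 2.05 Å for C8-C3 came out 0.23 Å too long. The oxygen end shows a C6-O1 distance of 2.05 Å. The forecast of 2.45 Å for C6-O1 came out 0.40 Å too long. The finished bicycle has a C8-C3 distance of 1.57 Å at the product end of the path, with a C6-O1 distance of 1.44 Å.

How does the motion across the top divide between the two? In the computed vibration, C8-C3 makes up 56% of the stretching of the two forming bonds in the imaginary mode, and C6-O1 makes up 44% of the stretching of the two forming bonds in the imaginary mode.

How far has each bond come, then, and where on the path does the saddle point lie? By bond order is meant the Wiberg bond order in the IAO basis, by charge the IAO charge, at B3LYP-D3(BJ)/def2-SVP. The structure carries C8-C3 with a bond order of 0.63 at the transition state, next to C6-O1 with a bond order of 0.33. C8-C3 stands at 67% of its change in bond order, and C6-O1 stands at 36% of its change in bond order. On average the two forming bonds stand at 52% of their change in bond order. The blind forecast that the transition state would be central holds: the saddle point is central.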